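Each reaction joins a halogenated ketene to the same aldehyde, `CC(C)(C)C[CH:3]=[O:4]`, and closes a four-membered lactone: `O=[C:5]=[CH:9]F` gives `CC(C)(C)C[C@@H:3]1[O:4][C:5](=O)[C@H:9]1F`, and `O=[C:5]=[CH:9]Cl` gives `CC(C)(C)C[C@@H:3]1[O:4][C:5](=O)[C@H:9]1Cl`. The one change is the halogen on C9, fluorine in the fluoro member and chlorine in the chloro member. That halogen stands directly on a reacting atom. C9-C3 forms at C9. C9 is also bonded to C5, the central carbon of the ketene, and C5-O4 forms there with the aldehyde oxygen.

The forecaster reasoned that the ketene would act as the electrophile and that negative charge would build on C9 as O4 added to C5. It thought that the halogen would matter mostly through how well it tolerated that adjacent charge. It argued that fluorine would stabilise such a centre poorly, since its compact lone pairs would repel the charge and their donation would raise the accepting orbital of the ketene. It reasoned that chlorine would accommodate the charge better through its diffuse shell and low-lying empty orbitals. The forecaster expected the greater size of chlorine to be only partly felt, since C9-C3 would still be long at the transition state. The forecaster concluded that the chloro member would have the lower barrier, and it judged how wide the gap would be.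

Unless something else is named, an energy here is an electronic energy at ωB97M-V/def2-TZVP on geometries from B3LYP-D3(BJ)/def2-SVP in the gas phase, and a barrier is counted from the separated molecules. On the order of the two barriers, the blind forecast that the chloro member would have the lower barrier does not hold: the barrier in electronic energy above the separated molecules at ωB97M-V/def2-TZVP//B3LYP-D3(BJ)/def2-SVP in the gas phase for the fluoro member, 10.5 kcal/mol, is lower than that for the chloro member, 15.7 kcal/mol. The blind forecast of 1.5 kcal/mol for the gap by which the chloro member would lie below the other, both barriers taken in electronic energy above the separated molecules at ωB97M-V/def2-TZVP//B3LYP-D3(BJ)/def2-SVP in the gas phase, came out 6.7 kcal/mol too large. Read from the fluoro member to the chloro member, the barrier in electronic energy above the separated molecules at ωB97M-V/def2-TZVP//B3LYP-D3(BJ)/def2-SVP in the gas phase of the chloro member lies 5.2 kcal/mol above that of the fluoro member. A second pair of barriers comes from the method used for the geometries. The barrier in electronic energy above the separated molecules at B3LYP-D3(BJ)/def2-SVP in the gas phase for the fluoro member, 6.3 kcal/mol, is lower than that for the chloro member, 10.8 kcal/mol.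

The next question is what each transition state looks like, taken one bond at a time. Charges are IAO charges and bond orders are Wiberg bond orders in the IAO basis, at B3LYP-D3(BJ)/def2-SVP. The halogen stands on C9, and the bond to ask about is C9-C3. The two members are about the same in the C9-C3 distance and the charge on C3, all at the transition state. At C5 the two structures part: C5-O4 at the transition state of the chloro member, 1.66 Å, is shorter than that bond at the transition state of the fluoro member, 1.76 Å. The transition state is early in both members. Back at the atom that bears the halogen, the charge on C9 at the transition state of the fluoro member, -0.05 e, is more positive than that at the transition state of the chloro member, -0.35 e. The atoms of the other forming bond carry 0.41 e on C5 at the transition state of the fluoro member and -0.34 e on O4. The same two atoms carry 0.43 e on C5 at the transition state of the chloro member and -0.32 e on O4. The step ends in the lactone, and the reaction energy in electronic energy between the separate, relaxed molecules of the two sides at ωB97M-V/def2-TZVP//B3LYP-D3(BJ)/def2-SVP in the gas phase for the chloro member, -39.3 kcal/mol, is higher than that for the fluoro member, -46.1 kcal/mol.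

How does the barrier go with the C5-O4 distance at the transition state?

In this pair the lower barrier in electronic energy above the separated molecules at ωB97M-V/def2-TZVP//B3LYP-D3(BJ)/def2-SVP in the gas phase goes with the longer C5-O4 distance at the transition state.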